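Start with what you can read off the drawing, `C/[CH:9]=[CH:6]/[CH:5]=[CH2:1].CCOC[CH:2]=[O:3]>>CCOC[C@H:2]1[CH2:1][CH:5]=[CH:6][C@@H:9](C)[O:3]1`. C9 carries a methyl group, and C1 is a bare methylene end. C2 is the carbonyl carbon: it bears a hydrogen and an ethoxymethyl chain, and O3 is its oxygen. What has to happen? Two new bonds must form, C1-C2 and C9-O3. C2-O3 drops to a single bond, C1-C5 and C6-C9 drop to single bonds, and C5-C6 rises to a double bond. The step drawn here, read from left to right, is a hetero-Diels-Alder reaction of a diene with a heterodienophile. At the transition state the reacting atoms form a ring of six atoms, and this saddle point is the endo one.

What would you expect from these structures alone? The forecaster reasoned that a carbonyl group would be a poor partner for a diene unless something activated it. It thought the ethoxymethyl chain would give only mild activation. It assumed that a diene with a single alkyl group would bring no strong help either. And the overall energy of the step? The forecaster reasoned that the strong carbon-oxygen pi bond would make this step less exothermic than an all-carbon version. It judged that the ring of the product would cost little. It concluded that the step would still run downhill.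

Now, how high is the climb? Unless something else is named, an energy here is an electronic energy at ωB97M-V/def2-TZVP on geometries from B3LYP-D3(BJ)/def2-SVP in the gas phase and a barrier is counted from the separated molecules. The calculation arrives at a barrier of 21.2 kcal/mol at ωB97M-V/def2-TZVP//B3LYP-D3(BJ)/def2-SVP in the gas phase, in electronic energy, above the separated molecules. The blind forecast of 28.0 kcal/mol for the barrier in electronic energy above the separated molecules at ωB97M-V/def2-TZVP//B3LYP-D3(BJ)/def2-SVP in the gas phase proved 6.8 kcal/mol too high.

But from which zero do you count? You have two candidates: the separated molecules and the complex that they form. The second zero yields a barrier of 22.0 kcal/mol at ωB97M-V/def2-TZVP//B3LYP-D3(BJ)/def2-SVP in the gas phase, in electronic energy, above the complex of the two partners. Ask the same thing of the level that supplied the geometries. Counted from the complex of the two partners the barrier in electronic energy at B3LYP-D3(BJ)/def2-SVP in the gas phase is 2.9 kcal/mol higher than counted from the separated molecules. The depth of the complex is no sharp number here: in a double-zeta basis close partners borrow each other's basis functions, and that lowers both the complex and the transition state by a few kcal/mol against the separated molecules.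

Next comes the level of theory. What happens if you keep the structures and change only the method? Keeping the structures of the saddle point and of the minima on both sides as B3LYP-D3(BJ)/def2-SVP gave them, the barrier in electronic energy above the separated molecules in the gas phase is 15.5 kcal/mol at B3LYP-D3(BJ)/def2-SVP, 23.8 kcal/mol at B3LYP/6-31G(d), 19.9 kcal/mol at M06-2X/6-311+G(d,p), 18.8 kcal/mol at ωB97X-D/def2-SVP and 21.2 kcal/mol at ωB97M-V/def2-TZVP. You can also read each method as a shift. Set against B3LYP-D3(BJ)/def2-SVP, B3LYP/6-31G(d)//B3LYP-D3(BJ)/def2-SVP raises the barrier, counted from the separated molecules, by 8.3 kcal/mol; both barriers are in electronic energy in the gas phase. Likewise, set against B3LYP-D3(BJ)/def2-SVP, M06-2X/6-311+G(d,p)//B3LYP-D3(BJ)/def2-SVP raises the barrier, counted from the separated molecules, by 4.4 kcal/mol; both barriers are in electronic energy in the gas phase. And set against B3LYP-D3(BJ)/def2-SVP, ωB97X-D/def2-SVP//B3LYP-D3(BJ)/def2-SVP raises the barrier, counted from the separated molecules, by 3.3 kcal/mol; both barriers are in electronic energy in the gas phase.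

Where does the step lead? The step delivers a -24.8 kcal/mol reaction energy at ωB97M-V/def2-TZVP//B3LYP-D3(BJ)/def2-SVP in the gas phase, in electronic energy, between the minima at the two ends of the path. The same path shows a -23.0 kcal/mol reaction energy at B3LYP-D3(BJ)/def2-SVP in the gas phase, in electronic energy, between the minima at the two ends of the path. The balance comes to a -29.4 kcal/mol reaction energy at ωB97M-V/def2-TZVP//B3LYP-D3(BJ)/def2-SVP in the gas phase, in electronic energy, between the separate, relaxed molecules of the two sides. The blind forecast of -21.0 kcal/mol for the reaction energy in electronic energy between the separate, relaxed molecules of the two sides at ωB97M-V/def2-TZVP//B3LYP-D3(BJ)/def2-SVP in the gas phase proved 8.4 kcal/mol too high.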